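Question: in `C[Se@@:1](=[O:6])[CH2:8][CH2:5]c1ccc(OC(F)(F)F)cc1>>C[Se:1][OH:6].FC(F)(F)Oc1ccc([CH:5]=[CH2:8])cc1`, which bonds change, and what is each molecule on the two sides of the step?

H5-O6 forms, while H5-C5 and C8-Se1 break. As drawn, from left to right, this step is a selenoxide syn elimination.

The left side holds a single molecule, `C[Se@@:1](=[O:6])[CH2:8][CH2:5]c1ccc(OC(F)(F)F)cc1`. Its selenium atom Se1 carries three groups: a methyl group, O6 through a double bond, and the methylene carbon C8. The selenium centre is drawn with a defined configuration. C8 is joined to C5, a second methylene carbon, and H5 is one of the two hydrogens on C5. C5 is bonded to a benzene ring, and that ring bears a trifluoromethoxy group para to the two-carbon chain. O6 has no hydrogen on this side.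

The two bonds that break stand on neighbouring carbons, C5 and C8. The oxygen that receives H5 is the one already bonded to Se1.

The right side holds two separate molecules, and every atom of the left side appears in one of them. The first, `C[Se:1][OH:6]`, is the small selenium fragment: Se1 now carries two groups, the methyl group and a hydroxyl group made up of O6 and the former H5, and the selenium-oxygen bond is drawn single. The second, `[CH2:8]=[CH:5]c1ccc(OC(F)(F)F)cc1`, is the alkene built from the carbon chain. C5-C8 rises to a double bond. C5 has one hydrogen and the benzene ring as its other partners, and C8 is a methylene end with no bond to selenium.

A reaction energy is the difference between the separate, relaxed molecules of the two sides; both levels are run on one set of geometries, from B3LYP-D3(BJ)/def2-SVP; electronic energies in the gas phase are used throughout. The reaction energy of this step is 1.1 kcal/mol at M06-2X/def2-TZVP, 2.2 kcal/mol at ωB97M-V/def2-TZVP: a shift of +1.1 kcal/mol. Among the 99 steps counted for this class, the shift has a median of +1.0 kcal/mol, eight of ten from +0.6 kcal/mol to +1.4 kcal/mol; this step is among those counted and lies inside that span. For a further step of this class, the reaction energy at ωB97M-V/def2-TZVP is estimated as the one at M06-2X/def2-TZVP plus 1.0 kcal/mol, usually to within 0.4 kcal/mol, as far as that span reaches from the median; such a margin covers the move from one level to the other and says nothing of the error left at the second. On this step: 1.1 kcal/mol plus 1.0 kcal/mol gives 2.1 kcal/mol; at ωB97M-V/def2-TZVP the calculation gives 2.2 kcal/mol; 0.1 kcal/mol apart, inside the margin.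

How often such an estimate holds was counted on some computed cases of the class; for further cases it may hold less often.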